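Which bonds have to be made and broken in `FC(F)(F)[C:1](=[NH:8])[O:5][CH2:7]/[CH:3]=[CH:4]\c1ccccc1Cl>>FC(F)(F)[C:1]([NH:8][C@@H:4](c1ccccc1Cl)[CH:3]=[CH2:7])=[O:5]`?

N8-C4 has to be made and O5-C7 has to be broken. The step drawn here, read from left to right, is a [3,3]-sigmatropic rearrangement of an allylic imidate to an amide (the Overman type).

Take the left side first, the imidate `[NH:8]=[C:1]([O:5][CH2:7]/[CH:3]=[CH:4]\c1ccccc1Cl)C(F)(F)F`. Its central carbon C1 carries a trifluoromethyl group and stands between two heteroatoms: a double bond joins it to N8, which bears one hydrogen, and a single bond joins it to O5. From O5 a chain of three carbons leads away. C7 is a methylene group bound to O5 and to C3. C3 bears one hydrogen and is joined by a double bond to C4. C4 bears one hydrogen and a benzene ring, and that ring has a chlorine on the carbon next to the one bound to C4. The double bond is drawn with C7 and the ring on the same side.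

Now the right side, the amide `[CH2:7]=[CH:3][C@@H:4]([NH:8][C:1](=[O:5])C(F)(F)F)c1ccccc1Cl`. Here C1-O5 rises to a double bond and N8-C1 drops to a single bond. C7-C3 rises to a double bond and C3-C4 drops to a single bond. C7 is a methylene end in this molecule. N8 bears one hydrogen and has C1 and C4 as its two carbon partners. C4 has four different partners: a hydrogen, N8, C3 and the chlorinated ring. It is a stereocentre, and the drawing gives it one definite configuration.

Only the level of the energy changes: the geometries are those of B3LYP-D3(BJ)/def2-SVP; all energies are electronic energies in the gas phase; each reaction energy is taken between the reactant and the product, each at its lowest located minimum. This step's reaction energy is -16.3 kcal/mol at B3LYP-D3(BJ)/def2-SVP and -14.9 kcal/mol at ωB97M-V/def2-TZVP: the reaction energy shifts by +1.4 kcal/mol. In this class, with 279 steps counted, the median shift is +2.6 kcal/mol, with eight of ten between +0.6 kcal/mol and +4.7 kcal/mol; this step is among those counted and lies inside that span. As to a further step of the class, add 2.6 kcal/mol to the value at B3LYP-D3(BJ)/def2-SVP, and the result estimates its reaction energy at ωB97M-V/def2-TZVP, allowing 2.1 kcal/mol, as far as that span reaches from the median; what the margin covers is the shift's spread among the counted steps, not the error of either level. For this step the rule yields -16.3 kcal/mol plus 2.6 kcal/mol, that is -13.7 kcal/mol, against -14.9 kcal/mol at ωB97M-V/def2-TZVP; 1.2 kcal/mol apart, inside the margin.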